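Chlorine sits on one end of the diene and a cyano group on one end of the triple bond in `Cl[C:1]1=[CH:8][CH:6]=[CH:4]C1.N#C[C:5]#[CH:9]>>N#C[C:5]1=[CH:9][C@@H:4]2C[C@@:1]1(Cl)[CH:8]=[CH:6]2`. As drawn, from left to right, this step is a Diels-Alder reaction with an alkyne as the dienophile.

What does the diene carry? It is `Cl[C:1]1=[CH:8][CH:6]=[CH:4]C1`, a five-membered carbon ring with one double bond between C1 and C8, another between C6 and C4, and a single bond between C8 and C6. C1 bears the chlorine and C4 bears one hydrogen, as do C8 and C6. An unlabelled methylene group links C4 to C1 and closes the ring, so both ends of the diene have this methylene as a neighbour.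

What does the dienophile carry? It is `N#C[C:5]#[CH:9]`, an open chain with a carbon-carbon triple bond at its end. C5 bears the cyano group and C9 bears a hydrogen.

Which atoms meet? The labels pair C1 with C5 and C4 with C9. Two bonds form: C1-C5 and C4-C9. The carbon with the chlorine is therefore joined to the carbon with the cyano group, and the two carbons that bear hydrogen are joined to each other.

What happens to the bonds already present? C1-C8 drops to a single bond, and C6-C4 drops to a single bond. C8-C6 rises to a double bond. C5-C9 drops from a triple to a double bond.

What is new in the product, `N#C[C:5]1=[CH:9][C@H:4]2[CH:6]=[CH:8][C@:1]1(Cl)C2`? It is a bicycle in which three links run between C1 and C4: the methylene group, the pair C8 and C6, and the pair C5 and C9. C1 now bears the chlorine and three carbons, and C4 bears a hydrogen and three carbons.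

B3LYP-D3(BJ)/def2-SVP, gas phase, for energies, geometries and harmonic frequencies alike; in this class two molecules meet at the saddle point, and both barriers count from the separated molecules. Vibrations keep half a quantum each even at absolute zero: the zero-point energy; its change on the way to the saddle point goes into the barrier. The barrier goes from 10.0 kcal/mol in electronic energy to 11.2 kcal/mol with zero-point energy: by +1.2 kcal/mol. In the 78 reactions counted for this class the median correction is +1.0 kcal/mol, four in five from +0.6 kcal/mol to +1.2 kcal/mol. Among these reactions a correction of +1.0 kcal/mol brought the electronic barrier to the one with zero-point energy, within a margin of 0.4 kcal/mol, in at least four cases in five. Here: 11.0 kcal/mol by the sum, 11.2 kcal/mol by the calculation: 0.2 kcal/mol apart, inside the margin. This step's electronic barrier is better taken from ωB97M-V/def2-TZVP, which on the same geometries gives 17.2 kcal/mol.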